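What happens, bond by bond, in `CC/[CH:4]=[N+:9](/C)[O-:7].C[C:5](C=O)=[CH2:6]>>CC[C@@H:4]1[N:9](C)[O:7][C@@:5](C)(C=O)[CH2:6]1`?

The step drawn here, read from left to right, is a 1,3-dipolar cycloaddition of a nitrone to an alkene.

Start at the reactant end and read the two molecules as drawn. On the left stands `CC/[CH:4]=[N+:9](/C)[O-:7]`. Its C4 carries an ethyl group and one hydrogen, and a double bond joins it to N9. N9 carries a methyl group and the formal positive charge, and it is also bonded to O7, which carries the formal negative charge. Beside it stands `C[C:5](C=O)=[CH2:6]`. Its C5 carries a methyl group and a formyl group, and a double bond joins C5 to C6, a methylene end.

Now read the right-hand side, `CC[C@@H:4]1[N:9](C)[O:7][C@@:5](C)(C=O)[CH2:6]1`. Walk around its ring: from C4 to N9, from N9 to O7, from O7 to C5, from C5 to C6, and from C6 back to C4. The drawn product is a five-membered ring with one nitrogen, one oxygen and three carbons, and it has no formal charges. Two bonds form: C4-C6 and O7-C5. C4-N9 drops to a single bond, and C6-C5 drops to a single bond. N9 stays bonded to O7 and keeps its methyl group. The ethyl group stays on C4, and the methyl and formyl groups stay on C5.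

Three things remain open: the height of the climb, the position of its top on the path, and the order in which the two new bonds grow. Two conventions come in here. Unless something else is named, an energy here is an electronic energy at B3LYP-D3(BJ)/def2-SVP in the gas phase and a barrier is counted from the complex of the two partners. The bond orders are of Wiberg's kind, in the IAO basis.

Keep your eye on the atom pairs C4 with C6 and O7 with C5. The point at 1% of the stretch of the path in which the bonds change has an electronic energy at B3LYP-D3(BJ)/def2-SVP in the gas phase of 4.1 kcal/mol above the complex of the two partners, with 2.69 Å for C4-C6 (bond order 0.07), 2.64 Å for O7-C5 (0.04).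

How high is the top of the climb? The calculation puts it at a 12.0 kcal/mol barrier in electronic energy above the complex of the two partners at B3LYP-D3(BJ)/def2-SVP in the gas phase. Beside it stands a 16.7 kcal/mol barrier in electronic energy above the complex of the two partners at ωB97M-V/def2-TZVP//B3LYP-D3(BJ)/def2-SVP in the gas phase.

Where on the path does the transition state lie? The transition state is reached at 42% of the stretch of the path in which the bonds change. The two forming bonds have made 36% of their change in bond order at the transition state, on average: by that measure (under 40% early, over 60% late) it is early; where it lies on the way, in per cent of the stretch, is another measure. The transition state is endo, with the formyl group on C5 as the reference group, and it is s-cis.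

Do C4-C6 and O7-C5 change together, or one after the other? Along the path O7-C5 lags behind C4-C6. C4-C6 is half changed at 43% of the stretch of the path in which the bonds change, and O7-C5 is half changed at 69% of that stretch. Along the path the bonds change in one stage.

Turn once more to C4-C6 and O7-C5, now at the far edge of that stretch. The point at 100% of the stretch of the path in which the bonds change has an electronic energy at B3LYP-D3(BJ)/def2-SVP in the gas phase of 11.0 kcal/mol below the complex of the two partners, with 1.56 Å for C4-C6 (bond order 0.96), 1.55 Å for O7-C5 (0.83).

At 100% of that stretch the path is not yet at its end: the energy there lies 6.5 kcal/mol above the minimum at the product end of the path.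

The step has a reaction energy of -17.5 kcal/mol in electronic energy between the minima at the two ends of the path at B3LYP-D3(BJ)/def2-SVP in the gas phase.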